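`O=C1CC[N+:3](=[CH2:1])[N-:5]1.COC(=O)[CH:4]=[CH2:7]>>COC(=O)[C@@H:4]1[CH2:1][N:3]2CCC(=O)[N:5]2[CH2:7]1`

`O=C1CC[N+:3](=[CH2:1])[N-:5]1.C1CC1[CH:4]=[CH2:7]>>O=C1CC[N:3]2[CH2:1][C@H:4](C3CC3)[CH2:7][N:5]12`

Read from left to right, both reactions drawn here are of one class: each is a 1,3-dipolar cycloaddition of an azomethine imine to an alkene.

One group separates the two drawings: the group on C4, which is a methoxycarbonyl group in the methoxycarbonyl member and a cyclopropyl group in the cyclopropyl member. The dipole is the same molecule in both reactions. Its core is a five-membered ring of two nitrogens, two methylene carbons and a carbonyl carbon. Outside that ring, the methylene carbon C1 is double-bonded to N3, which carries the plus charge; the neighbouring N5 carries the minus charge and is bonded to the ring carbonyl. The partner in each reaction is a terminal alkene: C4 bears the varied group and one hydrogen, and C7 is the methylene end. Two bonds form in each reaction: C1-C4 joins the dipole's methylene carbon to the substituted alkene carbon, and N5-C7 joins the negatively charged nitrogen to the alkene's methylene end. No bond breaks. C1-N3 drops to a single bond, and so does C4-C7. The varied group therefore sits directly on a reacting atom, one that takes part in a new bond. Each product is neutral and has two five-membered rings sharing the nitrogen-nitrogen bond: the original ring with its carbonyl, and a new one. In that new ring, C4 carries the varied group between the methylene carbons C1 and C7.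

Either member's barrier starts from the separated molecules; a gap is called only where it is larger than 1.0 kcal/mol; the energies at both levels rest on the geometries optimised at B3LYP-D3(BJ)/def2-SVP; every barrier below is an electronic energy in the gas phase.

At M06-2X/def2-TZVP the calculation gives 3.9 kcal/mol for the methoxycarbonyl member and 13.4 kcal/mol for the cyclopropyl member; the gap is 9.5 kcal/mol, and the lower barrier is the methoxycarbonyl member's.

The methoxycarbonyl member comes to a barrier of 3.1 kcal/mol at ωB97M-V/def2-TZVP, the cyclopropyl member to one of 12.2 kcal/mol; the gap is 9.1 kcal/mol, and the lower barrier is the methoxycarbonyl member's.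

Set against M06-2X/def2-TZVP, ωB97M-V/def2-TZVP moves the methoxycarbonyl member's barrier by -0.8 kcal/mol and the cyclopropyl member's by -1.2 kcal/mol; the gap between the two, counted as the cyclopropyl member's barrier less the methoxycarbonyl member's, changes from +9.5 kcal/mol to +9.1 kcal/mol, by 0.4 kcal/mol.

With 242 pairs of 267 reactions of this class counted, a barrier's move has a median size of 0.7 kcal/mol, a gap's move one of 0.2 kcal/mol, and eight of ten gaps move by no more than 0.4 kcal/mol; 189 of the pairs have a gap that is called at M06-2X/def2-TZVP: at ωB97M-V/def2-TZVP the order is kept in 182 of these, turned round in none and too close to call in 7; this pair is one of those counted.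

For a further pair of this class, the estimate of the gap at ωB97M-V/def2-TZVP is the gap at M06-2X/def2-TZVP, to within 0.4 kcal/mol in eight cases of ten; the barriers themselves move at least twice as far: 0.7 kcal/mol in the median against 0.2 kcal/mol; these numbers are on the change of level alone, not on how true either level is.

For this pair the gap's move is 0.4 kcal/mol: within the 0.4 kcal/mol that covers eight cases of ten; and the order stands: the lower barrier is the methoxycarbonyl member's at M06-2X/def2-TZVP and at ωB97M-V/def2-TZVP.

How often such an estimate holds was counted on some computed cases of the class; for further cases it may hold less often.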